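`C[CH2:3][OH:8].COc1ccccc1[N:9]=[CH2:1]`

Take the drawing first, and look at what sits on the reacting atoms. C3 carries a methyl group, the oxygen O8 and the hydrogen H3, and O8 carries H8. On the other partner, C1 is a methylene end doubly bonded to N9, and N9 sits on an aryl ring with a methoxy group on the neighbouring ring carbon. Here is the reaction as drawn: `C[CH2:3][OH:8].COc1ccccc1[N:9]=[CH2:1]>>C[CH:3]=[O:8].COc1ccccc1[NH:9][CH3:1]`. The step drawn here, read from left to right, is an uncatalysed transfer of two hydrogens from an alcohol to an imine. Which bonds must change? H3 leaves C3 for C1 and H8 leaves O8 for N9, so H3-C3 and O8-H8 break while H3-C1 and H8-N9 form. C3-O8 rises to a double bond, and C1-N9 drops to a single bond.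

What should you expect from the structures alone? The forecaster pictured one continuous motion through a single transition state. It reasoned that H8 would move with little resistance as a proton, and that its motion should run ahead. It judged that the transfer of H3 from carbon to carbon would be the demanding part. The forecaster concluded that H8-N9 should form ahead of H3-C1. It expected a transition state near the middle of the path because the driving force would be modest and the heavy atoms would all have to move. The forecaster also guessed a value for the barrier.

Now the calculation. Unless something else is named, an energy here is an electronic energy at B3LYP-D3(BJ)/def2-SVP in the gas phase and a barrier is counted from the complex of the two partners. The charges are IAO charges and the bond orders are of Wiberg's kind, in the IAO basis. Look at H3 between C3 and C1, and at H8 between O8 and N9: at 26% of the stretch of the path in which the bonds change, the electronic energy at B3LYP-D3(BJ)/def2-SVP in the gas phase is 18.5 kcal/mol above the complex of the two partners, with H3-C1 at 1.73 Å (bond order 0.11), H8-N9 at 1.50 Å (0.21), H3-C3 at 1.12 Å (0.83), O8-H8 at 1.01 Å (0.67).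

Where does the transition state lie? The transition state is reached at 49% of the stretch of the path in which the bonds change. The blind forecast that the transition state would be central holds: judged by how far the bond changes have come at the transition state, 48% on average (under 40% early, over 60% late), the transition state is central; the per cent of the stretch says where it lies on the way, which is another measure. For the two forming bonds, at the transition state, H3-C1 is less advanced than H8-N9. On the side of the breaking bonds, at the transition state, O8-H8 is further along than H3-C3.

In what sequence do H8-N9 and H3-C1 change along the path? The blind forecast that H8-N9 would change before H3-C1 along the path has the numbers leaning in its favour: they put H8-N9 ahead early on and at the transition state, though not by enough on every measure for a firm call. As to the shape of the path, the forecast that the path would run in one stage holds: the path runs in one stage.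

How high is the transition state? The climb comes out as a barrier of 34.0 kcal/mol above the complex of the two partners, in electronic energy at ωB97M-V/def2-TZVP//B3LYP-D3(BJ)/def2-SVP in the gas phase. The path itself gives a barrier of 28.7 kcal/mol above the complex of the two partners, in electronic energy at B3LYP-D3(BJ)/def2-SVP in the gas phase. The blind forecast of 33.0 kcal/mol for the barrier in electronic energy above the complex of the two partners at B3LYP-D3(BJ)/def2-SVP in the gas phase lies 4.3 kcal/mol over the calculated value.

Now turn to H3-C1 and H8-N9 once more: at 94% of the stretch of the path in which the bonds change, the electronic energy at B3LYP-D3(BJ)/def2-SVP in the gas phase is 6.1 kcal/mol above the complex of the two partners, with H3-C1 at 1.12 Å (bond order 0.87), H8-N9 at 1.02 Å (0.83), H3-C3 at 1.84 Å (0.07), O8-H8 at 1.70 Å (0.07). The path goes on beyond the point at 94% of that stretch: the energy there is still 13.5 kcal/mol above the minimum at the product end of the path. For the whole path the calculation gives a reaction energy that comes to -7.4 kcal/mol between the minima at the two ends of the path, in electronic energy at B3LYP-D3(BJ)/def2-SVP in the gas phase.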